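`COC(=O)[C:5]1=[C:3](c2ccncc2)[C@@H:7]2O[C@H:2]1[CH:1]=[CH:6]2`

The question is how high the barrier of this step is, and what that figure depends on. The methyl ester group sits on C5 and the pyridine ring on C3, and these two carbons share a ring double bond. C7 stands next to C3 and C2 next to C5, and the oxygen bridge joins C7 to C2. C1 and C6 carry only hydrogen and form the second double bond. Drawn as a reaction, this is `COC(=O)[C:5]1=[C:3](c2ccncc2)[C@@H:7]2O[C@H:2]1[CH:1]=[CH:6]2>>COC(=O)[c:5]1[c:3](-c2ccncc2)[cH:7]o[cH:2]1.[CH:6]#[CH:1]`. C7-C6 and C2-C1 break, C1 and C6 leave as acetylene, and the ring that holds the oxygen stays behind as the furan. The step drawn here, read from left to right, is a retro-Diels-Alder loss of an alkyne from a 7-oxanorbornadiene to a furan.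

From the structures one would expect the new furan ring and the release of the pinned bicyclic frame to outweigh the cost of expelling acetylene. The whole step should therefore run downhill. The forecaster reasoned that the conjugating ester and pyridine groups and the bridge oxygen should ease the climb. It judged that the cost of breaking carbon-carbon sigma bonds should still outweigh that help.

Numbers need a convention first: the level is ωB97M-V/def2-TZVP//B3LYP-D3(BJ)/def2-SVP in the gas phase and the energies are given in electronic energy, unless something else is named; a barrier is counted from the reactant at its lowest located minimum. The calculation arrives at a barrier of 42.2 kcal/mol in electronic energy above the reactant at its lowest located minimum at ωB97M-V/def2-TZVP//B3LYP-D3(BJ)/def2-SVP in the gas phase. The blind forecast of 33.0 kcal/mol for the barrier in electronic energy above the reactant at its lowest located minimum at ωB97M-V/def2-TZVP//B3LYP-D3(BJ)/def2-SVP in the gas phase lies 9.2 kcal/mol under the calculated value.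

Zero-point energy is the vibrational energy that a molecule retains even in its ground state. With this term included, the climb stands at a barrier of 38.6 kcal/mol in electronic energy with zero-point energy above the reactant at its lowest located minimum at ωB97M-V/def2-TZVP//B3LYP-D3(BJ)/def2-SVP in the gas phase. The next quantity along the way is a barrier of 39.4 kcal/mol in enthalpy above the reactant at its lowest located minimum at ωB97M-V/def2-TZVP//B3LYP-D3(BJ)/def2-SVP in the gas phase. Then comes a barrier of 37.7 kcal/mol in free energy (harmonic, 1 atm) above the reactant at its lowest located minimum at ωB97M-V/def2-TZVP//B3LYP-D3(BJ)/def2-SVP in the gas phase. Going from electronic energy to free energy (harmonic, 1 atm) at B3LYP-D3(BJ)/def2-SVP in the gas phase lowers the barrier, counted from the reactant at its lowest located minimum, by 4.5 kcal/mol. A different handling of the soft vibrations leaves a barrier of 38.1 kcal/mol in free energy (low modes after Grimme, 1 atm) above the reactant at its lowest located minimum at ωB97M-V/def2-TZVP//B3LYP-D3(BJ)/def2-SVP in the gas phase. The standard state is the last choice of this kind. The harmonic treatment gives a barrier of 37.7 kcal/mol in free energy (harmonic, 1 M) above the reactant at its lowest located minimum at ωB97M-V/def2-TZVP//B3LYP-D3(BJ)/def2-SVP in the gas phase. The treatment of the low modes gives a barrier of 38.1 kcal/mol in free energy (low modes after Grimme, 1 M) above the reactant at its lowest located minimum at ωB97M-V/def2-TZVP//B3LYP-D3(BJ)/def2-SVP in the gas phase.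

Where does the count start? The reactant is one molecule, and two of its minima can serve as the starting point. Beside the figures so far, the calculation also holds a barrier of 41.5 kcal/mol in electronic energy above the minimum at the reactant end of the path at ωB97M-V/def2-TZVP//B3LYP-D3(BJ)/def2-SVP in the gas phase.

Now the end of the step, the furan `COC(=O)c1cocc1-c1ccncc1` and acetylene `C#C`. The path closes with a reaction energy in electronic energy between the minima at the two ends of the path at ωB97M-V/def2-TZVP//B3LYP-D3(BJ)/def2-SVP in the gas phase that comes to 13.1 kcal/mol. The same path also carries a reaction energy in electronic energy between the minima at the two ends of the path at B3LYP-D3(BJ)/def2-SVP in the gas phase that comes to 11.0 kcal/mol. The separate molecules yield a reaction energy in electronic energy between the separate, relaxed molecules of the two sides at ωB97M-V/def2-TZVP//B3LYP-D3(BJ)/def2-SVP in the gas phase that comes to 18.1 kcal/mol. The blind forecast of -14.0 kcal/mol for the reaction energy in electronic energy between the separate, relaxed molecules of the two sides at ωB97M-V/def2-TZVP//B3LYP-D3(BJ)/def2-SVP in the gas phase lies 32.1 kcal/mol under the calculated value.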